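Bonds to make and break, in the drawing `FC(F)(F)c1ccc([C:1]#[CH:3])cc1.C[S:5][OH:4]>>C[S@@:5]([C:1](c1ccc(C(F)(F)F)cc1)=[CH2:3])=[O:4]`: C3-H4 and C1-S5 form, O4-H4 breaks. The step drawn here, read from left to right, is a syn addition of a sulfenic acid to an alkyne over five centres, giving the vinyl sulfoxide. The left side holds two molecules. One is `[CH:3]#[C:1]c1ccc(C(F)(F)F)cc1`, a terminal alkyne on a benzene ring, with a trifluoromethyl group para to the alkyne. Its C1 is the inner alkyne carbon, the one attached to the ring, and its C3 is the end carbon, which carries a hydrogen of its own. The other is `C[S:5][OH:4]`, the sulfenic acid, with a methyl group on S5 and H4 on O4. The right side holds one molecule, `[CH2:3]=[C:1](c1ccc(C(F)(F)F)cc1)[S@:5](C)=[O:4]`, the vinyl sulfoxide. The five centres are C1, C3, H4, O4 and S5. S5 is bonded to C1, the ring-bearing carbon. The former H4 sits on C3, and C3 is now a methylene end with two hydrogens. With those two hydrogens on the end carbon, the drawn product carries no cis or trans mark between S5 and H4. O4 has lost H4 and is drawn as a sulfoxide oxygen, double-bonded to S5, where the left side has a single sulfur-oxygen bond. The triple bond C3-C1 is drawn double on the right. S5 has two neighbours on the left and three on the right, and the product is drawn with one defined configuration at S5. Geometries, harmonic frequencies and energies are all computed at B3LYP-D3(BJ)/def2-SVP in the gas phase; throughout this class two molecules become one; the two reaction energies told here are taken between the separate, relaxed molecules of the two sides, as the product side's energy less the reactant side's. In electronic energy the reaction energy is -26.7 kcal/mol, with zero-point energy -24.1 kcal/mol: this step's correction comes to +2.6 kcal/mol. The correction is a change in zero-point energy, the energy that every vibration keeps even at absolute zero: where two molecules join, part of their translation and rotation turns into new vibrations, which add to the product side's zero-point energy. Class aside, over 22,029 computed steps in which two molecules become one, none larger than 28 non-hydrogen atoms, the median correction is +4.5 kcal/mol, four in five from +3.4 kcal/mol to +5.6 kcal/mol; for a similar step of a class not counted here: add 4.5 kcal/mol to its electronic reaction energy; margin 1.1 kcal/mol. That margin comes from the classes counted, most of them cycloadditions, and holds less often outside them. Narrowed to this class (289 counted steps) the median correction is +2.9 kcal/mol and four in five fall between +2.7 kcal/mol and +3.1 kcal/mol; this step's own correction lies under that range. For a further step of the class: add 2.9 kcal/mol to its electronic reaction energy to obtain the one with zero-point energy; margin 0.2 kcal/mol (how far that range reaches from its median); what the margin covers is the correction's spread, not the error of a reaction energy. On this step, by the count of molecules alone, -26.7 kcal/mol plus 4.5 kcal/mol gives -22.2 kcal/mol, 1.9 kcal/mol from the computed -24.1 kcal/mol: outside the count's margin of 1.1 kcal/mol. By the class's median, -26.7 kcal/mol plus 2.9 kcal/mol, the estimate for this step is -23.8 kcal/mol: a gap of 0.3 kcal/mol to the computed -24.1 kcal/mol, outside the class's margin of 0.2 kcal/mol; of the two the class's rule lands nearer.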